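Question: what barrier and what transition state does the step `COC[C:6]1=[C:5](Cl)[C:9](=O)[C:7](=[O:1])[N:4]1C>>COC/[C:6]([C:5](Cl)=[C:9]=O)=[N:4]\C.[C-:7]#[O+:1]` have?

A forecaster had the structures, the bonds that change, the level, the medium and the question before it, and it had no number of the calculation. The reactant `COC[C:6]1=[C:5](Cl)[C:9](=O)[C:7](=[O:1])[N:4]1C` has a five-membered ring. Going round that ring, N4 carries a methyl group, C6 the methoxymethyl group, C5 the chlorine, C9 a carbonyl oxygen and C7 the carbonyl oxygen O1. C7 sits between C9 and N4. The bonds N4-C7 and C7-C9 break, and C7 leaves with O1 as `[C-]#[O+]`. The open chain that stays is `C/[N:4]=[C:6](\COC)[C:5](Cl)=[C:9]=O`: N4-C6 rises to a double bond, C5-C6 drops to a single bond and C9-C5 rises to a double bond. As drawn, from left to right, this step is a loss of carbon monoxide from a pyrrole-2,3-dione to an imidoylketene.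

The forecaster reasoned that two strong ring bonds would have to loosen at the saddle point. It reasoned that the nitrogen lone pair would also lose its delocalization into the ring carbonyls. The forecaster thought the release of carbon monoxide would be the driving force on the other side. The forecaster inferred a figure for the barrier from these costs.

For the geometry, the forecaster expected both ring bonds to break in one concerted but strongly asynchronous motion, with cleavage of C7-C9 leading. It reasoned that stretching C7-C9 would put positive character on C7, and that the nitrogen lone pair could stabilize it. It thought C5 and C6 would help to support the charge at the ketene end. The forecaster expected C7-C9 to be strongly stretched at the saddle point, and it expected N4-C7 to lag with a modest elongation. It reasoned that one bond would be largely broken, while the other would barely have started. It thought carbon monoxide would not yet be linear and free. The forecaster concluded that the transition state would be central.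

Now to the calculation. Energies are given in electronic energy at ωB97M-V/def2-TZVP//B3LYP-D3(BJ)/def2-SVP in the gas phase and a barrier is counted from the minimum at the reactant end of the path, unless something else is named. The climb to the saddle point comes out as a 49.3 kcal/mol barrier above the minimum at the reactant end of the path, in electronic energy at ωB97M-V/def2-TZVP//B3LYP-D3(BJ)/def2-SVP in the gas phase. The blind forecast of 38.0 kcal/mol for the barrier in electronic energy above the minimum at the reactant end of the path at ωB97M-V/def2-TZVP//B3LYP-D3(BJ)/def2-SVP in the gas phase lies 11.3 kcal/mol under the calculated value. For the whole step the calculation has a reaction energy that comes to 36.3 kcal/mol between the minima at the two ends of the path, in electronic energy at ωB97M-V/def2-TZVP//B3LYP-D3(BJ)/def2-SVP in the gas phase.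

The geometry comes next, one ring bond at a time. The reactant has an N4-C7 distance of 1.39 Å at the reactant end of the path, and the optimised saddle point has an N4-C7 distance of 2.17 Å at the transition state. The forecast of 1.58 Å for N4-C7 is 0.59 Å shorter than the calculated value. The second ring bond starts from a C7-C9 distance of 1.57 Å at the reactant end of the path and stands at a C7-C9 distance of 2.34 Å at the transition state. The forecast of 2.10 Å for C7-C9 is 0.24 Å shorter than the calculated value.

Bond orders describe the same structure. Charges are IAO charges and bond orders are Wiberg bond orders in the IAO basis, at B3LYP-D3(BJ)/def2-SVP. The bond order of C7-C9 at the transition state, 0.19, is smaller than that of N4-C7, 0.26. Within the chain that stays, the saddle point shows N4-C6 with a bond order of 1.73 at the transition state, C9-C5 with a bond order of 1.49 and C5-C6 with a bond order of 1.11. The departing fragment has C7-O1 with a bond order of 2.36.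

How far have the two breaking bonds come? N4-C7 has made 79% of its change in bond order, and C7-C9 has made 78% of its change in bond order. On average the two breaking bonds stand at 78% of their change in bond order. Beside that stands a synchronicity of 1.00 at the transition state. The two ring bonds thus break more nearly in step than in the strongly asynchronous motion that the forecaster expected. Along the path the bonds change in one stage. The blind forecast that the transition state would be central does not hold: the saddle point is late.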